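Let me start with what is drawn. `C=C[N:2]=[N+:8]=[N-:1].C=CC(=O)[CH:5]=[CH2:6]>>C=CC(=O)[C@@H:5]1[N:1]=[N:8][N:2](C=C)[CH2:6]1`

On the left, N2 carries a vinyl group, N8 stands in the middle of the three nitrogens, and N1 is the terminal nitrogen. In the other molecule, C6 is a methylene end and C5 carries the carbonyl group, whose carbon bears a second vinyl group. On the right, N2 is bonded to C6 and N1 to C5, so I count two new bonds: N2-C6 forms and N1-C5 forms. C6-C5 drops to a single bond, and so does N2-N8.

The step drawn here, read from left to right, is a 1,3-dipolar cycloaddition of an azide to an alkene.

At the saddle point the reacting atoms form a ring of five atoms. The carbonyl group on C5 is s-cis there: its oxygen is on the same side of its bond to C5 as the double bond C6-C5.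

I take the geometries as they stand. The saddle point and the minima on both sides were optimised at B3LYP-D3(BJ)/def2-SVP, and every other level I look at is a single point on those geometries. I have three questions. What does each change of level do to the barrier? How high is the barrier at each level? What is the reaction energy at each level?

I fix the convention now. The level is B3LYP-D3(BJ)/def2-SVP in the gas phase, the energies are given in electronic energy and a barrier is counted from the separated molecules, unless something else is named.

I take the shifts one at a time, beginning with a level that has no dispersion term. Set against B3LYP-D3(BJ)/def2-SVP, B3LYP/6-31G(d)//B3LYP-D3(BJ)/def2-SVP raises the barrier, counted from the separated molecules, by 5.3 kcal/mol; both barriers are in electronic energy in the gas phase.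

Now the dispersion term by itself. At B3LYP-D3(BJ)/def2-SVP, in electronic energy, the D3(BJ) dispersion term lowers the barrier, counted from the separated molecules, by 6.0 kcal/mol.

Next I keep the dispersion term and change the basis set. Set against B3LYP-D3(BJ)/def2-SVP, B3LYP-D3(BJ)/6-31G(d)//B3LYP-D3(BJ)/def2-SVP moves the barrier, counted from the separated molecules, by 0.8 kcal/mol: the two values count as about the same; both barriers are in electronic energy in the gas phase.

Two levels with other functionals remain. Set against B3LYP-D3(BJ)/def2-SVP, M06-2X/6-31G(d)//B3LYP-D3(BJ)/def2-SVP raises the barrier, counted from the separated molecules, by 3.8 kcal/mol; both barriers are in electronic energy in the gas phase.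

I go on to the last of them. Set against B3LYP-D3(BJ)/def2-SVP, PBE0-D3(BJ)/def2-TZVP//B3LYP-D3(BJ)/def2-SVP raises the barrier, counted from the separated molecules, by 2.5 kcal/mol; both barriers are in electronic energy in the gas phase.

Now I turn to the barriers themselves, with the geometry's own level in front. Level after level on the same structures (the saddle point and the minima on both sides, from B3LYP-D3(BJ)/def2-SVP), the barrier in electronic energy above the separated molecules in the gas phase reads 9.4 kcal/mol at B3LYP-D3(BJ)/def2-SVP, 14.7 kcal/mol at B3LYP/6-31G(d), 15.4 kcal/mol at B3LYP/def2-SVP, 8.6 kcal/mol at B3LYP-D3(BJ)/6-31G(d), 13.2 kcal/mol at M06-2X/6-31G(d) and 11.9 kcal/mol at PBE0-D3(BJ)/def2-TZVP.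

My last question is the energy of the whole step, taken in the same order. In the calculation the step comes with a reaction energy of -30.6 kcal/mol at B3LYP-D3(BJ)/def2-SVP in the gas phase, in electronic energy, between the separate, relaxed molecules of the two sides. Next come a reaction energy of -26.3 kcal/mol at B3LYP/6-31G(d)//B3LYP-D3(BJ)/def2-SVP in the gas phase, in electronic energy, between the separate, relaxed molecules of the two sides and a reaction energy of -24.9 kcal/mol at B3LYP/def2-SVP//B3LYP-D3(BJ)/def2-SVP in the gas phase, in electronic energy, between the separate, relaxed molecules of the two sides. Then come a reaction energy of -31.9 kcal/mol at B3LYP-D3(BJ)/6-31G(d)//B3LYP-D3(BJ)/def2-SVP in the gas phase, in electronic energy, between the separate, relaxed molecules of the two sides and a reaction energy of -37.1 kcal/mol at M06-2X/6-31G(d)//B3LYP-D3(BJ)/def2-SVP in the gas phase, in electronic energy, between the separate, relaxed molecules of the two sides. Last comes a reaction energy of -34.4 kcal/mol at PBE0-D3(BJ)/def2-TZVP//B3LYP-D3(BJ)/def2-SVP in the gas phase, in electronic energy, between the separate, relaxed molecules of the two sides.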